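`O=C(C(F)(F)F)[C:6]1=[CH:2][CH2:1][S:9][CH:4]=[CH:3]1`

The one bond I must break is S9-C1, in `O=C(C(F)(F)F)[C:6]1=[CH:2][CH2:1][S:9][CH:4]=[CH:3]1>>O=C(C(F)(F)F)/[C:6]([CH:2]=[CH2:1])=[CH:3]/[CH:4]=[S:9]`. Nothing forms as drawn. I read the rest off the two sides. C1-C2 rises to a double bond. C6-C3 rises to a double bond. S9-C4 rises to a double bond. C2-C6 drops to a single bond. C3-C4 drops to a single bond. The drawn ring has six atoms: C6, C2, C1, S9, C4 and C3. The carbonyl group with its trifluoromethyl group stands on C6, and I carry it along unchanged. On the right the open chain runs from the methylene end C1 through C2, C6, C3 and C4 to S9.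

The step drawn here, read from left to right, is a six-electron ring opening of a 2H-thiopyran, in which the bond from sulfur to the saturated ring carbon breaks, to an open-chain thiocarbonyl compound with a cis middle double bond.

Now I need energies. How high is the saddle point? Where does the open chain lie against the ring? I fix the setting. The setting, unless another is named: electronic energy, B3LYP-D3(BJ)/def2-SVP, the gas phase, with a barrier measured from the reactant at its lowest located minimum. The saddle point and the minima on both sides were optimised at B3LYP-D3(BJ)/def2-SVP.

I start with that geometry's own level. The calculation finds a barrier of 26.5 kcal/mol above the reactant at its lowest located minimum, in electronic energy at B3LYP-D3(BJ)/def2-SVP in the gas phase. For the open chain I note a reaction energy that comes to 20.5 kcal/mol between the reactant and the product, each at its lowest located minimum, in electronic energy at B3LYP-D3(BJ)/def2-SVP in the gas phase.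

What do other levels make of this same saddle point? How large is each shift? I take them one at a time, each as a single point on those geometries, with the other basis set at the start.

I go to B3LYP-D3(BJ)/6-31G(d). Here I write down a barrier of 26.3 kcal/mol above the reactant at its lowest located minimum, in electronic energy at B3LYP-D3(BJ)/6-31G(d)//B3LYP-D3(BJ)/def2-SVP in the gas phase. For the open chain I note a reaction energy that comes to 19.2 kcal/mol between the reactant and the product, each at its lowest located minimum, in electronic energy at B3LYP-D3(BJ)/6-31G(d)//B3LYP-D3(BJ)/def2-SVP in the gas phase. Set against B3LYP-D3(BJ)/def2-SVP, B3LYP-D3(BJ)/6-31G(d)//B3LYP-D3(BJ)/def2-SVP moves the barrier, counted from the reactant at its lowest located minimum, by 0.2 kcal/mol: the two values count as about the same; both barriers are in electronic energy in the gas phase.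

I move on to M06-2X/def2-TZVP. Its single point gives a barrier of 33.7 kcal/mol above the reactant at its lowest located minimum, in electronic energy at M06-2X/def2-TZVP//B3LYP-D3(BJ)/def2-SVP in the gas phase. The open chain comes with a reaction energy that comes to 24.3 kcal/mol between the reactant and the product, each at its lowest located minimum, in electronic energy at M06-2X/def2-TZVP//B3LYP-D3(BJ)/def2-SVP in the gas phase. Set against B3LYP-D3(BJ)/def2-SVP, M06-2X/def2-TZVP//B3LYP-D3(BJ)/def2-SVP raises the barrier, counted from the reactant at its lowest located minimum, by 7.2 kcal/mol; both barriers are in electronic energy in the gas phase.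

One level remains: ωB97M-V/def2-TZVP. I write down a barrier of 34.6 kcal/mol above the reactant at its lowest located minimum, in electronic energy at ωB97M-V/def2-TZVP//B3LYP-D3(BJ)/def2-SVP in the gas phase. The open chain comes with a reaction energy that comes to 24.9 kcal/mol between the reactant and the product, each at its lowest located minimum, in electronic energy at ωB97M-V/def2-TZVP//B3LYP-D3(BJ)/def2-SVP in the gas phase. Set against B3LYP-D3(BJ)/def2-SVP, ωB97M-V/def2-TZVP//B3LYP-D3(BJ)/def2-SVP raises the barrier, counted from the reactant at its lowest located minimum, by 8.1 kcal/mol; both barriers are in electronic energy in the gas phase.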